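`C[CH:5]=[O:9].N/[CH:8]=[CH:3]/N`

Which bonds among C5, O9, C3 and C8 have to be made and broken in `C[CH:5]=[O:9].N/[CH:8]=[CH:3]/N>>C[CH:5]1[O:9][CH:8](N)[CH:3]1N`? The steps of one class all share one pattern of changing bonds between the same elements; in this step a carbon-carbon bond forms, a carbon-oxygen bond forms, a carbon-carbon double bond becomes a single bond and a carbon-oxygen double bond becomes a single bond; the members are steps that start from two molecules, taken from a public data set and computed anew. In the steps of one class the same bonds change and the same ones share an atom; the members have at most 10 non-hydrogen atoms.

Look at the two molecules you start with. One is acetaldehyde: C5 carries a methyl group and a hydrogen and stands in a double bond to O9. The other is an alkene with a double bond between C3 and C8, where each of these carbons bears one amino group and one hydrogen, and the two amino groups are drawn trans. Where do the new bonds go? C5-C3 forms, joining the aldehyde carbon to one alkene carbon, and O9-C8 forms, joining the oxygen to the other. What happens to the old double bonds? C3-C8 drops to a single bond, and C5-O9 drops to a single bond. Which ring do the reacting atoms make at the saddle point? You read them round a ring of four atoms: C5, C3, C8, O9. What is new in the product? You now have a four-membered ring, an oxetane, holding one oxygen and three carbons. C5 bears the methyl group, C3 and C8 an amino group each, and all three a hydrogen.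

Electronic energies in the gas phase, barriers from the separated molecules; both levels on geometries from B3LYP-D3(BJ)/def2-SVP. At B3LYP-D3(BJ)/def2-SVP this step's barrier is 29.1 kcal/mol, at ωB97M-V/def2-TZVP 29.6 kcal/mol: a move by +0.5 kcal/mol. In its class, 193 steps computed alike, the same change comes to +1.0 kcal/mol in the median and to between -0.5 kcal/mol and +3.1 kcal/mol in eight of ten: this step lies inside that span. Between B3LYP-D3(BJ)/def2-SVP and ωB97M-V/def2-TZVP the class moves by +1.0 kcal/mol in the median, less than the scatter around it: what counts on a next step of this class computed alike is the allowance, 2.1 kcal/mol around the barrier at B3LYP-D3(BJ)/def2-SVP with the median added: it held in eight of ten or more of these steps. With nothing added this step's barriers at B3LYP-D3(BJ)/def2-SVP and at ωB97M-V/def2-TZVP lie 0.5 kcal/mol apart; adding the median gives 30.1 kcal/mol and leaves 0.5 kcal/mol: within the allowance. This step belongs to the 193 steps counted.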